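`[N-:8]=[N+:7]=[O:6].CC(=O)N(C)[CH:9]=[CH2:4]`

What sits on the reacting atoms? The alkene carbon C9 carries a nitrogen that also bears a methyl group and an acetyl group, while C4 is a bare methylene end. The other partner is a row of three atoms, with O6 and N8 at its ends and N7 in the middle.

What is drawn? The reaction is `[N-:8]=[N+:7]=[O:6].CC(=O)N(C)[CH:9]=[CH2:4]>>CC(=O)N(C)[C@H:9]1[O:6][N:7]=[N:8][CH2:4]1`. The new bonds are O6-C9 and N8-C4, and the product holds a ring of five atoms: O6, N7, N8, C4 and C9.

As drawn, from left to right, this step is a 1,3-dipolar cycloaddition of nitrous oxide to an alkene.

How hard should this be? From the structures alone the forecaster reasoned that the lone pair of the nitrogen on C9 would feed the double bond and lower the climb. It expected the acetyl group to temper that donation. The forecaster thought nitrous oxide a sluggish partner. It argued that strong bonds would make the dipole costly to bend.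

And how much energy should the step release? Two new sigma bonds in place of two pi bonds should pay well. The forecaster reasoned that the weak nitrogen-oxygen single bond and the lost conjugation of the alkene would pull that gain back.

How high is the barrier, then? The level is ωB97M-V/def2-TZVP//B3LYP-D3(BJ)/def2-SVP in the gas phase, the energies are given in electronic energy and a barrier is counted from the separated molecules, unless something else is named. The calculation arrives at a 27.2 kcal/mol barrier at ωB97M-V/def2-TZVP//B3LYP-D3(BJ)/def2-SVP in the gas phase, in electronic energy, above the separated molecules. The blind forecast of 23.0 kcal/mol for the barrier in electronic energy above the separated molecules at ωB97M-V/def2-TZVP//B3LYP-D3(BJ)/def2-SVP in the gas phase lies 4.2 kcal/mol under the calculated value.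

What happens to that figure in other kinds of energy? With zero-point energy comes a 28.2 kcal/mol barrier at ωB97M-V/def2-TZVP//B3LYP-D3(BJ)/def2-SVP in the gas phase, in electronic energy with zero-point energy, above the separated molecules.

The enthalpy of activation is the heat content of the saddle point minus that of the separated molecules, with zero-point and thermal vibrational energy included. Enthalpy gives a 27.4 kcal/mol barrier at ωB97M-V/def2-TZVP//B3LYP-D3(BJ)/def2-SVP in the gas phase, in enthalpy, above the separated molecules. Free energy comes to a 38.9 kcal/mol barrier at ωB97M-V/def2-TZVP//B3LYP-D3(BJ)/def2-SVP in the gas phase, in free energy (harmonic, 1 atm), above the separated molecules. The low modes after Grimme give a 39.4 kcal/mol barrier at ωB97M-V/def2-TZVP//B3LYP-D3(BJ)/def2-SVP in the gas phase, in free energy (low modes after Grimme, 1 atm), above the separated molecules. A change of standard state appears in a 37.0 kcal/mol barrier at ωB97M-V/def2-TZVP//B3LYP-D3(BJ)/def2-SVP in the gas phase, in free energy (harmonic, 1 M), above the separated molecules. With the low modes after Grimme as well, the climb stands as a 37.5 kcal/mol barrier at ωB97M-V/def2-TZVP//B3LYP-D3(BJ)/def2-SVP in the gas phase, in free energy (low modes after Grimme, 1 M), above the separated molecules.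

What do other methods make of the same structures? One set of structures, the saddle point and the minima on both sides as optimised at B3LYP-D3(BJ)/def2-SVP, gives a barrier in electronic energy above the separated molecules in the gas phase of 21.0 kcal/mol at B3LYP-D3(BJ)/def2-SVP, 24.2 kcal/mol at B3LYP-D3(BJ)/def2-TZVP, 30.0 kcal/mol at M06-2X/def2-TZVP, 25.8 kcal/mol at ωB97X-D/6-311+G(d,p) and 27.2 kcal/mol at ωB97M-V/def2-TZVP. One comparison stays within a single functional: set against B3LYP-D3(BJ)/def2-SVP, B3LYP-D3(BJ)/def2-TZVP//B3LYP-D3(BJ)/def2-SVP raises the barrier, counted from the separated molecules, by 3.2 kcal/mol; both barriers are in electronic energy in the gas phase. Functional and basis set both change in the next: set against B3LYP-D3(BJ)/def2-SVP, M06-2X/def2-TZVP//B3LYP-D3(BJ)/def2-SVP raises the barrier, counted from the separated molecules, by 9.0 kcal/mol; both barriers are in electronic energy in the gas phase. The same goes for another pairing: set against B3LYP-D3(BJ)/def2-SVP, ωB97X-D/6-311+G(d,p)//B3LYP-D3(BJ)/def2-SVP raises the barrier, counted from the separated molecules, by 4.8 kcal/mol; both barriers are in electronic energy in the gas phase.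

Where does the step lead? The step ends with a -10.4 kcal/mol reaction energy at ωB97M-V/def2-TZVP//B3LYP-D3(BJ)/def2-SVP in the gas phase, in electronic energy, between the separate, relaxed molecules of the two sides. The blind forecast of -21.0 kcal/mol for the reaction energy in electronic energy between the separate, relaxed molecules of the two sides at ωB97M-V/def2-TZVP//B3LYP-D3(BJ)/def2-SVP in the gas phase lies 10.6 kcal/mol under the calculated value. The path shows a -6.2 kcal/mol reaction energy at ωB97M-V/def2-TZVP//B3LYP-D3(BJ)/def2-SVP in the gas phase, in electronic energy, between the minima at the two ends of the path. It also shows a 0.7 kcal/mol reaction energy at B3LYP-D3(BJ)/def2-SVP in the gas phase, in electronic energy, between the minima at the two ends of the path.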